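`C/[N:2]=[N+:6](\C)[N-:4]C(=O)C(F)(F)F.CC(=O)O[CH:9]=[CH2:5]>>CC(=O)O[C@H:9]1[N:2](C)[N:6](C)[N:4](C(=O)C(F)(F)F)[CH2:5]1`

`CC(=O)[N-:4]/[N+:6](C)=[N:2]/C.CC(=O)O[CH:9]=[CH2:5]>>CC(=O)O[C@H:9]1[N:2](C)[N:6](C)[N:4](C(C)=O)[CH2:5]1`

Taken from left to right as drawn, the one reaction is a 1,3-dipolar cycloaddition of an azimine to an alkene and so is the other.

The single change between the two structures is the acyl group on N4: the trifluoroacetyl member carries a trifluoroacetyl group there, the acetyl member an acetyl group. In both members the left-hand side holds two separate molecules. One is the azimine, an open chain of three nitrogens, N2, N6 and N4, with a double bond between N2 and N6, a formal positive charge on N6 and a formal negative charge on N4; N2 and N6 each bear a methyl group. The other is the alkene, whose C9 bears the acetoxy group and whose C5 is a methylene end. The right-hand side holds one molecule, a saturated ring of five atoms: C9, N2, N6, N4 and C5 in that order round the ring. Its new bonds are N2-C9 and N4-C5. N2-N6 drops to a single bond and C9-C5 drops to a single bond, and the formal charges on N6 and N4 are gone. The changed group sits on N4 on both sides: its carbonyl carbon is bonded directly to an atom whose bonds change, on the left-hand side to the negatively charged end of the chain, on the right-hand side to a ring nitrogen that also holds C5. The three fluorines of the one member and the three hydrogens of the other stand further off, on the carbon beyond that carbonyl carbon.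

The structures of reactants and products were optimised once, in the gas phase, and both media use them; which member has the lower, that is the more negative, reaction energy is said only for differences above 1.0 kcal/mol; the reaction energies compared are electronic ones, from the single level B3LYP-D3(BJ)/def2-SVP; for both members the reaction energy is taken between the separate, relaxed molecules of the two sides, right-hand side less left-hand side. Taken in the gas phase, the reaction energy is -48.1 kcal/mol in the trifluoroacetyl member's case and -53.5 kcal/mol in the acetyl member's: a difference of 5.4 kcal/mol, and the acetyl member lies lower. In a conductor-like polarizable continuum model of acetonitrile, -41.8 kcal/mol is computed as the reaction energy of the trifluoroacetyl member, -47.7 kcal/mol as that of the acetyl member; the acetyl member's reaction energy is the lower of the two, by 5.9 kcal/mol. The difference, the acetyl member's reaction energy less the trifluoroacetyl member's, is what a formal exchange would cost or give: the acetyl member's reaction forwards together with the trifluoroacetyl member's backwards. Putting the conductor-like model of acetonitrile in place of the gas phase shifts the trifluoroacetyl member's reaction energy by +6.3 kcal/mol and the acetyl member's by +5.8 kcal/mol; the difference was -5.4 kcal/mol and becomes -5.9 kcal/mol: a change of 0.5 kcal/mol. In this class, where 289 pairs of 214 reactions are counted, a reaction energy shifts by 6.1 kcal/mol in the median, a difference by 1.0 kcal/mol (sizes only); eight in ten differences change by 1.7 kcal/mol at most; 224 pairs can be ranked in the gas phase, and in the conductor-like model of acetonitrile the ranking is unchanged in 193, reversed in 1 and lost, as too close, in 30; that count includes this pair. In the case of one more pair from this class, carry the difference in the gas phase over unchanged; eight times out of ten the difference in the conductor-like model of acetonitrile lies within 1.7 kcal/mol of that; the ranking is kept in 193 of 224 ranked pairs; the 1.0 kcal/mol of a difference compares with 6.1 kcal/mol for a reaction energy on its own: at least double; whether the continuum model is right in itself, these counts do not say. This pair's own difference changes by 0.5 kcal/mol between the two settings, within the rule's 1.7 kcal/mol; the ranking is the same both times: the acetyl member lies lower in the gas phase and in the conductor-like model of acetonitrile.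

How often such an estimate holds was counted on some computed cases of the class; for further cases it may hold less often.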